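How high is the barrier of this step, and which of several numbers may carry that name?

In `CC(=O)O[C:8]1=[CH:4][C@H:2]([SiH3:1])[CH:6]=[CH:3]1>>CC(=O)O[C:8]1=[CH:3][C@@H:6]([SiH3:1])[CH:2]=[CH:4]1`, the silyl group sits on C2, a ring carbon that also bears a hydrogen, and C2 is joined to C4 and C6. The acetoxy group sits on C8, which is joined to C4 and C3. On the right-hand side the silyl group sits on C6. Si1-C6 forms and Si1-C2 breaks. C2-C4 rises to a double bond and C3-C8 rises to a double bond, while C6-C3 drops to a single bond and C8-C4 drops to a single bond.

As drawn, from left to right, this step is a [1,5]-sigmatropic shift of a silyl group around a cyclopentadiene ring.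

The forecaster reasoned that silicon was a good migrating atom because its orbitals were large and its bond to carbon was long. The forecaster judged the influence of the ester oxygen to be small because C8 was no terminus of the shift. It expected a barrier near the value for a silyl shift around this ring. The forecaster reasoned that the ring was symmetric about C8 and that the product was the mirror image of the reactant. It concluded that the two electronic energies had to be identical.

What follows is electronic energy at ωB97M-V/def2-TZVP on geometries from B3LYP-D3(BJ)/def2-SVP in the gas phase wherever nothing else is named, with each barrier counted from the reactant at its lowest located minimum.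

The calculation gives a barrier of 14.1 kcal/mol in electronic energy above the reactant at its lowest located minimum at ωB97M-V/def2-TZVP//B3LYP-D3(BJ)/def2-SVP in the gas phase. Concerning the height of the saddle point, the blind forecast of 14.0 kcal/mol for the barrier in electronic energy above the reactant at its lowest located minimum at ωB97M-V/def2-TZVP//B3LYP-D3(BJ)/def2-SVP in the gas phase came out 0.1 kcal/mol too low, which counts as a hit.

The ladder of energies starts from that number. Its next rung is a barrier of 13.7 kcal/mol in electronic energy with zero-point energy above the reactant at its lowest located minimum at ωB97M-V/def2-TZVP//B3LYP-D3(BJ)/def2-SVP in the gas phase. Then comes a barrier of 13.4 kcal/mol in enthalpy above the reactant at its lowest located minimum at ωB97M-V/def2-TZVP//B3LYP-D3(BJ)/def2-SVP in the gas phase. The step after that brings a barrier of 13.5 kcal/mol in free energy (harmonic, 1 atm) above the reactant at its lowest located minimum at ωB97M-V/def2-TZVP//B3LYP-D3(BJ)/def2-SVP in the gas phase. Changing the treatment of the vibrations brings a barrier of 13.9 kcal/mol in free energy (low modes after Grimme, 1 atm) above the reactant at its lowest located minimum at ωB97M-V/def2-TZVP//B3LYP-D3(BJ)/def2-SVP in the gas phase. Going from electronic energy to free energy (low modes after Grimme, 1 atm) at B3LYP-D3(BJ)/def2-SVP in the gas phase moves the barrier, counted from the reactant at its lowest located minimum, by 0.2 kcal/mol, which counts as about the same.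

For dissolved species, the standard state of a free energy is a fixed concentration of each species in place of a fixed pressure. That change of reference brings a barrier of 13.5 kcal/mol in free energy (harmonic, 1 M) above the reactant at its lowest located minimum at ωB97M-V/def2-TZVP//B3LYP-D3(BJ)/def2-SVP in the gas phase. Beside it stands a barrier of 13.9 kcal/mol in free energy (low modes after Grimme, 1 M) above the reactant at its lowest located minimum at ωB97M-V/def2-TZVP//B3LYP-D3(BJ)/def2-SVP in the gas phase.

What remains is where the step leads. The path has a reaction energy of -1.3 kcal/mol in electronic energy between the minima at the two ends of the path at ωB97M-V/def2-TZVP//B3LYP-D3(BJ)/def2-SVP in the gas phase. It also has a reaction energy of -1.2 kcal/mol in electronic energy between the minima at the two ends of the path at B3LYP-D3(BJ)/def2-SVP in the gas phase. The two sides have a reaction energy of 0.0 kcal/mol in electronic energy between the separate, relaxed molecules of the two sides at ωB97M-V/def2-TZVP//B3LYP-D3(BJ)/def2-SVP in the gas phase. For the balance of the step, the blind forecast of 0.0 kcal/mol for the reaction energy in electronic energy between the separate, relaxed molecules of the two sides at ωB97M-V/def2-TZVP//B3LYP-D3(BJ)/def2-SVP in the gas phase came out exactly right, which counts as a hit.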